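In `CC[C:5](=[O:3])/[CH:2]=[C:9](/C)[O:4][C:8](=O)c1cccc(F)c1>>CC/[C:5]([O:3][C:8](=O)c1cccc(F)c1)=[CH:2]/[C:9](C)=[O:4]` the bond to make is O3-C8 and the bond to break is O4-C8. As drawn, from left to right, this step is a 1,5-shift of an acyl group between the two oxygens of an enol ester of a 1,3-dicarbonyl compound.

Redrawing the reactant from its labels, I start with the chain O3, C5, C2, C9, O4, five atoms in a row. O3 is a ketone oxygen, double-bonded to C5. C5 carries an ethyl group and is singly bonded to C2. C2 carries one hydrogen and is double-bonded to C9. C9 carries a methyl group and O4. O4 is the ester oxygen and links C9 to C8. C8 is the acyl carbon: it has its own carbonyl oxygen, which bears no label, and a phenyl ring with one fluorine meta to the ring carbon joined to C8. As drawn, O4 and C5 stand on the same side of the C2-C9 double bond.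

Four further bonds change order along the chain. C5-C2 rises to a double bond and C9-O4 rises to a double bond. O3-C5 drops to a single bond and C2-C9 drops to a single bond. C2 keeps its hydrogen, and the ethyl and methyl groups stay on their carbons.

What is new in `CC/[C:5](=[CH:2]/[C:9](C)=[O:4])[O:3][C:8](=O)c1cccc(F)c1`: the ester now stands on O3 at the ethyl end, and the methyl end is a ketone with O4 as its oxygen. As drawn, O3 and C9 stand on the same side of the C5-C2 double bond. The ethyl group and the methyl group make the two ends different, so reactant and product are two distinct isomers.

Electronic energies in the gas phase, barriers from the reactant at its lowest located minimum; both levels on geometries from B3LYP-D3(BJ)/def2-SVP. At B3LYP/def2-SVP this step's barrier is 15.3 kcal/mol, at B3LYP-D3(BJ)/def2-SVP 15.1 kcal/mol: a move by -0.2 kcal/mol. In its class, 160 steps computed alike, the same change comes to -0.1 kcal/mol in the median and to between -1.7 kcal/mol and +0.3 kcal/mol in eight of ten: this step lies inside that span. A small median move, -0.1 kcal/mol: on a next step of this class computed alike allow for 1.6 kcal/mol around the barrier at B3LYP/def2-SVP with the median added: so near the sum came to the barrier at B3LYP-D3(BJ)/def2-SVP in eight of ten or more of these steps. This step's own sum, 15.2 kcal/mol, misses its barrier at B3LYP-D3(BJ)/def2-SVP by 0.1 kcal/mol: within the allowance.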